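`O=C1CC[N+:5](=[CH2:2])[N-:7]1.C[C:3](CC(F)F)=[O:8]`

Two bonds have to form, C2-C3 and N7-O8, in the step we have on the board: `O=C1CC[N+:5](=[CH2:2])[N-:7]1.C[C:3](CC(F)F)=[O:8]>>C[C@@:3]1(CC(F)F)[CH2:2][N:5]2CCC(=O)[N:7]2[O:8]1`. As drawn, from left to right, this step is a 1,3-dipolar cycloaddition of an azomethine imine to a carbonyl group. This way round is one of two ways in which these two partners could add; calculation alone does not settle which way such partners take in an experiment. Partner A is `[CH2:2]=[N+:5]1CCC(=O)[N-:7]1`, which bears C2, N5 and N7, and partner B is `C[C:3](=[O:8])CC(F)F`, which bears C3 and O8.

Let us read the drawing slowly. C2 is the methylene end of partner A and is doubly bonded to N5, which bears the formal positive charge. N7 bears the formal negative charge and stands next to the ring carbonyl group. The ring of partner A has five atoms. Partner B is a ketone: C3 carries a methyl group and a difluoroethyl group, and it is doubly bonded to O8. On the way to the drawn product, C2-N5 drops to a single bond, and C3-O8 drops to a single bond. The product holds two five-membered rings.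

So we have three open questions. Do the two new bonds grow at one pace, or does one run ahead? Which partner gives electrons to the other? And how high is the barrier, and where does the step end?

We start with the geometry. The endo transition state in the calculation has lengths of 1.75 Å for C2-C3 and 2.11 Å for N7-O8 at the transition state. For comparison, the product end of the path has a C2-C3 distance of 1.58 Å at the product end of the path and an N7-O8 distance of 1.53 Å.

To judge progress we need a measure: by bond order is meant the Wiberg bond order in the IAO basis, by charge the IAO charge, at B3LYP-D3(BJ)/def2-SVP. Which new bond has come further? At the transition state, C2-C3 is further along than N7-O8. In figures, C2-C3 stands at 76% of its change in bond order at the transition state, while N7-O8 stands at 38% of its change in bond order. The bonds drawn double carry a C2-N5 bond order of 1.12 and a C3-O8 bond order of 1.26. Where on the path does this point lie? The transition state is central, and the two forming bonds have made 57% of their change in bond order on average at the transition state.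

Now the electrons. At this point of the path, partner A has given up 0.32 e of charge at the transition state. On the orbital side, the gap from the HOMO of partner B to the LUMO of partner A at B3LYP-D3(BJ)/def2-SVP, 5.6 eV, is larger than the gap from the HOMO of partner A to the LUMO of partner B at B3LYP-D3(BJ)/def2-SVP, 5.3 eV.

That leaves the energy. What follows is electronic energy at ωB97X-D/def2-SVP on geometries from B3LYP-D3(BJ)/def2-SVP in the gas phase, with each barrier counted from the complex of the two partners, wherever nothing else is named. The calculation finds a barrier that comes to 33.1 kcal/mol in electronic energy above the complex of the two partners at ωB97X-D/def2-SVP//B3LYP-D3(BJ)/def2-SVP in the gas phase. The step closes with a reaction energy of 23.1 kcal/mol in electronic energy between the minima at the two ends of the path at ωB97X-D/def2-SVP//B3LYP-D3(BJ)/def2-SVP in the gas phase.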